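As drawn, `COC[C:3]([S:4][CH2:1][CH:6]=[CH2:9])=[CH2:2]` is an allyl vinyl sulfide. S4 links the allylic methylene C1 to the vinylic carbon C3, and C3 also carries a methoxymethyl group and the terminal methylene C2. On the allyl side C1 is joined to C6, which is doubly bonded to the terminal C9. To reach `COC[C:3](=[S:4])[CH2:2][CH2:9][CH:6]=[CH2:1]`, C2-C9 forms and S4-C1 breaks. Along with this C3-S4 rises to a double bond, C1-C6 rises to a double bond, C2-C3 drops to a single bond and C6-C9 drops to a single bond. The reacting atoms form a ring of six atoms at the transition state, in a chair shape.

The forecaster reasoned that the long bonds of the soft sulfur atom should make the breaking bond weak, and it reasoned that this would bring the barrier below that of the oxygen analogue. The forecaster thought the ether substituent to be electronically mild, so that it should change the barrier only slightly. For the reaction energy the forecaster argued that a strong new carbon-carbon single bond would be paid for with a weak carbon-sulfur double bond, so the step was expected to release much less energy than the oxygen case.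

A convention is needed at this point: barriers are counted from the reactant at its lowest located minimum; unless something else is named they are given in electronic energy, in the gas phase, at ωB97M-V/def2-TZVP//B3LYP-D3(BJ)/def2-SVP. For this saddle point the calculation gives a barrier of 25.0 kcal/mol in electronic energy above the reactant at its lowest located minimum at ωB97M-V/def2-TZVP//B3LYP-D3(BJ)/def2-SVP in the gas phase. On the height of the step, the blind forecast of 25.5 kcal/mol for the barrier in electronic energy above the reactant at its lowest located minimum at ωB97M-V/def2-TZVP//B3LYP-D3(BJ)/def2-SVP in the gas phase lies 0.5 kcal/mol over the calculated value and counts as a hit. The two sides are separated by a -4.6 kcal/mol reaction energy in electronic energy between the separate, relaxed molecules of the two sides at ωB97M-V/def2-TZVP//B3LYP-D3(BJ)/def2-SVP in the gas phase. The blind forecast of -6.0 kcal/mol for the reaction energy in electronic energy between the separate, relaxed molecules of the two sides at ωB97M-V/def2-TZVP//B3LYP-D3(BJ)/def2-SVP in the gas phase lies 1.4 kcal/mol under the calculated value and counts as a hit.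

The same saddle point can be quoted in other kinds of energy. With vibrations included at their ground level, going from electronic energy to electronic energy with zero-point energy at B3LYP-D3(BJ)/def2-SVP in the gas phase moves the barrier, counted from the reactant at its lowest located minimum, by 0.1 kcal/mol, which counts as about the same. The enthalpy of activation is the difference in enthalpy between the saddle point and the reactant, which adds the thermal energy content of each to its electronic energy. Here one finds a barrier of 24.3 kcal/mol in enthalpy above the reactant at its lowest located minimum at ωB97M-V/def2-TZVP//B3LYP-D3(BJ)/def2-SVP in the gas phase. The harmonic treatment yields a barrier of 26.1 kcal/mol in free energy (harmonic, 1 atm) above the reactant at its lowest located minimum at ωB97M-V/def2-TZVP//B3LYP-D3(BJ)/def2-SVP in the gas phase.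

Next the level is varied on fixed geometries: the barrier in electronic energy above the reactant at its lowest located minimum in the gas phase, always with the saddle point and the minima on both sides as optimised at B3LYP-D3(BJ)/def2-SVP, comes to 18.2 kcal/mol at B3LYP-D3(BJ)/def2-SVP, 24.2 kcal/mol at ωB97X-D/6-311+G(d,p), 23.6 kcal/mol at ωB97X-D/def2-SVP, 25.6 kcal/mol at ωB97X-D/def2-TZVP and 25.0 kcal/mol at ωB97M-V/def2-TZVP. For one of these, set against B3LYP-D3(BJ)/def2-SVP, ωB97X-D/def2-TZVP//B3LYP-D3(BJ)/def2-SVP raises the barrier, counted from the reactant at its lowest located minimum, by 7.4 kcal/mol, both in electronic energy in the gas phase. As to the medium, going from the gas phase to the SMD (solvation model based on density) continuum model of acetonitrile at B3LYP-D3(BJ)/def2-SVP, in electronic energy, moves the barrier, counted from the reactant at its lowest located minimum, by 0.5 kcal/mol, which counts as about the same, and going from the gas phase to the SMD (solvation model based on density) continuum model of toluene at B3LYP-D3(BJ)/def2-SVP, in electronic energy, moves the barrier, counted from the reactant at its lowest located minimum, by 0.7 kcal/mol, which counts as about the same. With the other treatment of the low modes and the other standard state, the step has a barrier of 25.7 kcal/mol in free energy (low modes after Grimme, 1 M) above the reactant at its lowest located minimum at ωB97M-V/def2-TZVP//B3LYP-D3(BJ)/def2-SVP in the gas phase.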